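`C[C:6](C)([CH2:3][O:2]O)[CH2:8]N`

Reading the reactant as drawn: C6 carries two methyl groups and two methylene carbons, C3 and C8. C3 bears the hydroperoxy group through O2, and C8 bears the amino group. The step as drawn is `C[C:6](C)([CH2:3][O:2]O)[CH2:8]N>>C[C:6](C)([O:2]O)[CH2:3][CH2:8]N`. C3-C8 forms and C6-O2 forms, while C6-C8 breaks and C3-O2 breaks. So the hydroperoxy group moves from C3 to C6, and C8 moves from C6 to C3. The two methyl groups stay on C6 and the amino group stays on C8. The reacting atoms C3, O2, C6 and C8 form a ring of four atoms at the transition state.

The forecaster pictured an exchange with both groups partly bridged between C3 and C6. The forecaster reasoned that this exchange should be costly because two sigma bonds must break with only partial compensation from the two forming ones. The forecaster thought that O2 could bridge C3 and C6 cheaply through its lone pairs. It reasoned that C8 lacked a lone pair to assist bridging, so that C6-C8 should resist stretching until the oxygen bridge had developed. The forecaster expected C6-O2 to change before C6-C8. It expected a path in two stages with oxygen migration ahead of carbon migration. The forecaster concluded that the transition state would be late because the carbon shift should still be unfinished there.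

On to the path itself. Unless something else is named, an energy here is an electronic energy at B3LYP-D3(BJ)/def2-SVP in the gas phase, and a barrier is counted from the minimum at the reactant end of the path. Bond orders are Wiberg bond orders in the IAO basis. Watch C6-C8 and C3-O2: 2% into the stretch of the path in which the bonds change, the electronic energy at B3LYP-D3(BJ)/def2-SVP in the gas phase stands at 27.9 kcal/mol above the minimum at the reactant end of the path; C3-C8 is 2.53 Å long (bond order 0.02), C6-O2 is 2.51 Å long (0.03), C6-C8 is 1.94 Å long (0.81), C3-O2 is 1.53 Å long (0.89).

Where does the transition state lie? The transition state lies at 44% of the stretch of the path in which the bonds change. How long are C3-C8 and C6-O2 there? 44% into the stretch of the path in which the bonds change, the electronic energy at B3LYP-D3(BJ)/def2-SVP in the gas phase stands at 86.6 kcal/mol above the minimum at the reactant end of the path; C3-C8 is 2.13 Å long (bond order 0.37), C6-O2 is 2.39 Å long (0.15), C6-C8 is 2.34 Å long (0.24), C3-O2 is 2.11 Å long (0.24). The blind forecast that the transition state would be late does not hold: judged by how far the bond changes have come at the transition state, 51% on average (under 40% early, over 60% late), the transition state is central; the per cent of the stretch says where it lies on the way, which is another measure.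

How high is that saddle? The calculation gives a barrier in electronic energy above the minimum at the reactant end of the path at ωB97M-V/def2-TZVP//B3LYP-D3(BJ)/def2-SVP in the gas phase that comes to 93.4 kcal/mol. Next comes a barrier in electronic energy above the minimum at the reactant end of the path at B3LYP-D3(BJ)/def2-SVP in the gas phase that comes to 86.6 kcal/mol. The blind forecast of 65.0 kcal/mol for the barrier in electronic energy above the minimum at the reactant end of the path at B3LYP-D3(BJ)/def2-SVP in the gas phase lies 21.6 kcal/mol under the calculated value.

Do the four bonds change together or one after the other? Along the path C3-O2 changes before C6-O2. On C6, C6-C8 is half changed at 31% of the stretch of the path in which the bonds change, and C6-O2 is half changed at 65% of that stretch. The blind forecast that C6-O2 would change before C6-C8 along the path does not hold: along the path C6-O2 lags behind C6-C8. Now the shape of the path: the forecast that the path would run in two stages does not hold: the path has a single stage.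

Now C3-C8 and C6-O2, the two bonds that form: 99% into the stretch of the path in which the bonds change, the electronic energy at B3LYP-D3(BJ)/def2-SVP in the gas phase stands at 24.4 kcal/mol above the minimum at the reactant end of the path; C3-C8 is 1.55 Å long (bond order 0.98), C6-O2 is 1.81 Å long (0.74), C6-C8 is 2.58 Å long (0.01), C3-O2 is 2.45 Å long (0.01). At 99% of that stretch the path is not yet at its end: the energy there lies 27.0 kcal/mol above the minimum at the product end of the path. The step comes with a -2.6 kcal/mol reaction energy in electronic energy between the minima at the two ends of the path at B3LYP-D3(BJ)/def2-SVP in the gas phase.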